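`[CH2:5]=[CH:8][CH:9]=[CH2:2].FC[CH:3]=[O:6]>>FC[C@@H:3]1[CH2:5][CH:8]=[CH:9][CH2:2][O:6]1`

`COB(OC)/[CH:2]=[CH:9]/[CH:8]=[CH2:5].FC[CH:3]=[O:6]>>COB(OC)[C@@H:2]1[CH:9]=[CH:8][CH2:5][C@@H:3](CF)[O:6]1`

As drawn, from left to right, either reaction is a hetero-Diels-Alder reaction of a diene with a heterodienophile.

Single change: C2 carries a hydrogen in the hydrogen member and a dimethoxyboryl group in the dimethoxyboryl member, attached through boron, with two methoxy groups on that boron. C2 is a terminal carbon of the diene and a reacting atom, so the varied group stands directly on an atom that gains a bond. The hydrogen member's diene is plain butadiene, a chain of four carbons running C5, C8, C9, C2. The partner in both reactions is fluoroacetaldehyde: C3 is its carbonyl carbon, O6 its oxygen, and a fluoromethyl group hangs on C3.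

The bond changes are the same for both members. Two bonds form, C5-C3 and C2-O6. C3-O6 drops to a single bond, as do C5-C8 and C9-C2, while C8-C9 rises to a double bond. Each product is a ring of six atoms: O6, C2, C9, C8, C5 and C3, with one carbon-carbon double bond. The fluoromethyl group stays on C3, on one side of the ring oxygen. In the dimethoxyboryl member's product, the boron group stays on C2, on the other side of that oxygen.

A gap is called only where it is larger than 1.0 kcal/mol; the numbers compared are electronic energies in the gas phase; no structure is optimised anew for either level: the geometries are those of B3LYP-D3(BJ)/def2-SVP; the zero of both barriers is the separated molecules.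

The hydrogen member's barrier stands at 18.1 kcal/mol and the dimethoxyboryl member's at 15.5 kcal/mol at B3LYP-D3(BJ)/def2-SVP, a gap of 2.6 kcal/mol with the dimethoxyboryl member as the lower.

For the hydrogen member the barrier at ωB97M-V/def2-TZVP is 24.0 kcal/mol, for the dimethoxyboryl member it is 22.7 kcal/mol; the dimethoxyboryl member's is the lower by 1.3 kcal/mol.

From B3LYP-D3(BJ)/def2-SVP to ωB97M-V/def2-TZVP the hydrogen member's barrier moves by +5.9 kcal/mol and the dimethoxyboryl member's by +7.2 kcal/mol; with its sign, as the dimethoxyboryl member's barrier less the hydrogen member's, the gap reads -2.6 kcal/mol and then -1.3 kcal/mol: a move of 1.3 kcal/mol.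

Across 761 counted pairs of 832 reactions in this class, a single barrier moves by a median of 5.4 kcal/mol, the gap of a pair by a median of 0.5 kcal/mol, signs left aside; eight of ten gaps stay within 1.0 kcal/mol; 535 of the pairs have a gap that is called at B3LYP-D3(BJ)/def2-SVP: at ωB97M-V/def2-TZVP the order is kept in 495 of these, turned round in 1 and too close to call in 39; this pair is among those counted.

For a further pair of this class, the gap at ωB97M-V/def2-TZVP is estimated as the gap at B3LYP-D3(BJ)/def2-SVP, plus or minus 1.0 kcal/mol in eight cases of ten; against a gap's 0.5 kcal/mol, a barrier's own median move is 5.4 kcal/mol: twice as much or more; the 1.0 kcal/mol comes from the spread of the gaps' moves and says nothing of the error of either level.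

This pair's gap moves by 1.3 kcal/mol, beyond the allowance of 1.0 kcal/mol; the order of the two holds, with the dimethoxyboryl member the lower at B3LYP-D3(BJ)/def2-SVP as at ωB97M-V/def2-TZVP.

How often such an estimate holds was counted on some computed cases of the class; for further cases it may hold less often.

Each member's transition state is the exo one; the endo paths are not compared here.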